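`COc1ccc([C:6]2=[CH:1][S:4][C@@H:5]2C)cc1>>COc1ccc(/[C:6]([CH:1]=[S:4])=[CH:5]\C)cc1`

`CC(C)(C)O[C:6]1=[CH:1][S:4][C@H:5]1C>>CC(C)(C)O/[C:6](=[CH:5]\C)[CH:1]=[S:4]`

Taken from left to right as drawn, each of the two reactions is a four-electron ring opening of a 2H-thiete.

One change separates the two drawings: the 4-methoxyphenyl member carries a 4-methoxyphenyl group on C6, and the tert-butoxy member carries a tert-butoxy group there. Left-hand side, both members: a four-membered ring of C1, S4, C5 and C6, with the ring's double bond between C1 and C6 and a methyl group on C5. Right-hand side, both members: an open chain with S4 at one end, running through C1, C6 and C5 to the methyl carbon. The bond changes are the same in both members. S4-C5 breaks, S4-C1 rises to a double bond, C6-C5 rises to a double bond, and C1-C6 drops to a single bond. With S4-C5 gone, the right-hand side has no four-membered ring. The changed group sits directly on C6 on both sides, so it stands on an atom whose bonds change. On the left, C6 is the ring atom bonded to C1 and C5; on the right, it is the chain carbon between C1 and C5. The 4-methoxyphenyl group is attached to C6 through a carbon of its benzene ring, the tert-butoxy group through its oxygen.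

Right-hand side less left-hand side, taken between the reactant and the product, each at its lowest located minimum: that is either member's reaction energy; the level B3LYP-D3(BJ)/def2-SVP and the gas phase are common to the four reaction energies; structures are not part of the comparison: reactants and products are those of B3LYP-D3(BJ)/def2-SVP, and so are the harmonic frequencies; a difference of 1.0 kcal/mol or less is too close to call; above that, the lower reaction energy is the more negative or less positive one; a molecule's zero-point-corrected energy takes in, beside the electronic energy, the energy that its harmonic vibrations keep at absolute zero.

The 4-methoxyphenyl member has a reaction energy of -4.3 kcal/mol in electronic energy, the tert-butoxy member one of -6.1 kcal/mol; the two differ by 1.8 kcal/mol, with the tert-butoxy member the lower.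

Taken in the zero-point-corrected energy, the reaction energy is -4.8 kcal/mol in the 4-methoxyphenyl member's case and -6.5 kcal/mol in the tert-butoxy member's: the tert-butoxy member is lower in reaction energy by 1.7 kcal/mol.

The tert-butoxy member's reaction energy less the 4-methoxyphenyl member's equals the energy of an exchange on paper, in which the tert-butoxy member's reaction runs forwards and the 4-methoxyphenyl member's backwards.

Between electronic energy and the zero-point-corrected energy the shifts in reaction energy are -0.5 kcal/mol for the 4-methoxyphenyl member, -0.4 kcal/mol for the tert-butoxy member; that takes the difference from -1.8 kcal/mol to -1.7 kcal/mol: a change of 0.1 kcal/mol.

For 87 counted pairs from 82 reactions of the class, the median shift of a reaction energy is 0.1 kcal/mol in size, the median change of a difference 0.1 kcal/mol; eight in ten differences change by 0.3 kcal/mol or less; a lower member can be named in electronic energy in 64 pairs: in the zero-point-corrected energy the same member is lower in 64, the other in none, and the call is too close in none; this pair was itself counted for the class.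

Given a further pair from this class, the difference in the zero-point-corrected energy can be put equal to the one in electronic energy, a rule that is off by 0.3 kcal/mol or less eight times out of ten; of the 64 ranked pairs the ranking survives in 64; here the difference is no steadier than a single reaction energy, whose median shift is 0.1 kcal/mol against 0.1 kcal/mol; what is measured is the change of the kind of energy, not the error of the harmonic treatment.

This pair: a change of 0.1 kcal/mol in the difference, within the 0.3 kcal/mol that covers eight pairs in ten; the tert-butoxy member stays the lower member, in electronic energy and in the zero-point-corrected energy.

How often such an estimate holds was counted on some computed cases of the class; for further cases it may hold less often.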